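Reading the drawing `c1csc([C:7]#[N+:6][O-:8])c1.C[CH:4]=[CH2:2]>>C[C@H:4]1[O:8][N:6]=[C:7](c2cccs2)[CH2:2]1`, a thiophene ring sits on C7, which is triple-bonded to N6, and N6 carries O8, with a formal positive charge on N6 and a formal negative charge on O8. On the other molecule a methyl group sits on C4, and C2 is a methylene end joined to C4 by a double bond.

As drawn, from left to right, this step is a 1,3-dipolar cycloaddition of a nitrile oxide to an alkene.

Two bonds form, C7-C2 and O8-C4, and the product carries a five-membered ring. As drawn, C2-C4 drops to a single bond, and N6-C7 drops from a triple to a double bond. So much the structures settle. How high is the saddle point between the two molecules, in which kind of energy, and counted from where?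

A height needs a convention. The setting, unless another is named: electronic energy, ωB97M-V/def2-TZVP//B3LYP-D3(BJ)/def2-SVP, the gas phase, with a barrier measured from the separated molecules. In that setting the climb to the saddle point is a barrier of 12.7 kcal/mol above the separated molecules, in electronic energy at ωB97M-V/def2-TZVP//B3LYP-D3(BJ)/def2-SVP in the gas phase.

What happens to this figure once the molecules vibrate? With zero-point energy the calculation has a barrier of 13.6 kcal/mol above the separated molecules, in electronic energy with zero-point energy at ωB97M-V/def2-TZVP//B3LYP-D3(BJ)/def2-SVP in the gas phase. At the geometry level, going from electronic energy to electronic energy with zero-point energy at B3LYP-D3(BJ)/def2-SVP in the gas phase moves the barrier, counted from the separated molecules, by 0.9 kcal/mol: the two values count as about the same.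

Does enthalpy move it further? The climb in enthalpy is a barrier of 13.1 kcal/mol above the separated molecules, in enthalpy at ωB97M-V/def2-TZVP//B3LYP-D3(BJ)/def2-SVP in the gas phase. Again at the geometry level, going from electronic energy to enthalpy at B3LYP-D3(BJ)/def2-SVP in the gas phase moves the barrier, counted from the separated molecules, by 0.4 kcal/mol: the two values count as about the same.

What about free energy? Here the climb is a barrier of 25.3 kcal/mol above the separated molecules, in free energy (harmonic, 1 atm) at ωB97M-V/def2-TZVP//B3LYP-D3(BJ)/def2-SVP in the gas phase.

That figure treats every vibration as harmonic. The treatment of low modes after Grimme gives each vibration an entropy between that of a harmonic oscillator and that of a free rotor, closer to the rotor the softer the vibration, while zero-point energy and enthalpy stay harmonic. With this treatment the calculation arrives at a barrier of 26.0 kcal/mol above the separated molecules, in free energy (low modes after Grimme, 1 atm) at ωB97M-V/def2-TZVP//B3LYP-D3(BJ)/def2-SVP in the gas phase.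

The standard state comes next. The harmonic treatment now gives a barrier of 23.4 kcal/mol above the separated molecules, in free energy (harmonic, 1 M) at ωB97M-V/def2-TZVP//B3LYP-D3(BJ)/def2-SVP in the gas phase. The treatment of low modes gives a barrier of 24.1 kcal/mol above the separated molecules, in free energy (low modes after Grimme, 1 M) at ωB97M-V/def2-TZVP//B3LYP-D3(BJ)/def2-SVP in the gas phase.

From where else can the count start? The reactant end of the path is a minimum of its own, the complex of the two partners. Counted from there, the saddle point stands at a barrier of 16.5 kcal/mol above the complex of the two partners, in electronic energy at ωB97M-V/def2-TZVP//B3LYP-D3(BJ)/def2-SVP in the gas phase. With low modes after Grimme, the same complex serves as the zero for a barrier of 18.5 kcal/mol above the complex of the two partners, in free energy (low modes after Grimme, 1 atm) at ωB97M-V/def2-TZVP//B3LYP-D3(BJ)/def2-SVP in the gas phase.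

Where does the step lead? The path ends with a reaction energy that comes to -49.1 kcal/mol between the minima at the two ends of the path, in electronic energy at ωB97M-V/def2-TZVP//B3LYP-D3(BJ)/def2-SVP in the gas phase. The geometry level gives a reaction energy that comes to -40.5 kcal/mol between the minima at the two ends of the path, in electronic energy at B3LYP-D3(BJ)/def2-SVP in the gas phase.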